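`CCC(=O)[C:2]1=[C:1](C)[CH2:9][S@:8](=O)[O:3][CH2:6]1`

A: How high is the barrier for this step, and how much does the number depend on the level of theory?

B: Let's begin with the ring as drawn. It has six members: C2, C1, C9, S8, O3 and C6. C2 carries the ketone group with its ethyl chain, and C1 carries a methyl group. The ring's carbon-carbon double bond joins these two atoms. C9 is a methylene between C1 and S8, C6 is a methylene between C2 and O3, and S8 bears one further oxygen besides O3. Here is the step: `CCC(=O)[C:2]1=[C:1](C)[CH2:9][S@:8](=O)[O:3][CH2:6]1>>CCC(=O)[C:2]([C:1](C)=[CH2:9])=[CH2:6].O=[S:8]=[O:3]`. As drawn, from left to right, this step is a retro-hetero-Diels-Alder loss of sulfur dioxide from a sultine to a diene.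

Reading across the arrow, C9-S8 breaks and C6-O3 breaks. C9-C1 rises to a double bond, C2-C6 rises to a double bond, C1-C2 drops to a single bond, and O3-S8 rises to a double bond. At the saddle point the reacting atoms form a ring of six atoms. The saddle point and the minima on both sides were optimised at B3LYP-D3(BJ)/def2-SVP, and every other level here is a single point on those geometries.

What barrier does each level give, and how far does each single point stand from the geometry's own level? The setting, unless another is named: electronic energy, B3LYP-D3(BJ)/def2-SVP, the gas phase, with a barrier measured from the reactant at its lowest located minimum. The path computed for this step runs through the exo saddle point, though the endo one is lower in energy. The geometry's own level gives a barrier of 19.7 kcal/mol above the reactant at its lowest located minimum, in electronic energy at B3LYP-D3(BJ)/def2-SVP in the gas phase. The first single point brings a barrier of 29.4 kcal/mol above the reactant at its lowest located minimum, in electronic energy at M06-2X/6-31G(d)//B3LYP-D3(BJ)/def2-SVP in the gas phase. The second gives a barrier of 26.0 kcal/mol above the reactant at its lowest located minimum, in electronic energy at PBE0-D3(BJ)/def2-SVP//B3LYP-D3(BJ)/def2-SVP in the gas phase.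

Now the reaction energies. The geometry's own level shows an 18.7 kcal/mol reaction energy between the separate, relaxed molecules of the two sides, in electronic energy at B3LYP-D3(BJ)/def2-SVP in the gas phase. The first single point brings a 22.7 kcal/mol reaction energy between the separate, relaxed molecules of the two sides, in electronic energy at M06-2X/6-31G(d)//B3LYP-D3(BJ)/def2-SVP in the gas phase. The second gives a 26.4 kcal/mol reaction energy between the separate, relaxed molecules of the two sides, in electronic energy at PBE0-D3(BJ)/def2-SVP//B3LYP-D3(BJ)/def2-SVP in the gas phase.

That leaves your second question, taken for the barrier and in the same order. Set against B3LYP-D3(BJ)/def2-SVP, M06-2X/6-31G(d)//B3LYP-D3(BJ)/def2-SVP raises the barrier, counted from the reactant at its lowest located minimum, by 9.7 kcal/mol; both barriers are in electronic energy in the gas phase. Last comes the second single point: set against B3LYP-D3(BJ)/def2-SVP, PBE0-D3(BJ)/def2-SVP//B3LYP-D3(BJ)/def2-SVP raises the barrier, counted from the reactant at its lowest located minimum, by 6.3 kcal/mol; both barriers are in electronic energy in the gas phase. Outside that comparison, ωB97M-V/def2-TZVP, which benchmarks usually find more accurate, gives this step a barrier of 24.6 kcal/mol and a reaction energy of +10.9 kcal/mol on the same geometries.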